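Student: How far does the barrier of this step differ from one level of theory to another?

Tutor: Begin with the ring of atoms in which the bonds change, and read it from the reaction as drawn, `C[C:9](c1ccccc1)=[N+:2]=[N-:7].FC(F)(F)[C:4]#[CH:1]>>C[C@:9]1(c2ccccc2)[N:2]=[N:7][C:4](C(F)(F)F)=[CH:1]1`. At the saddle point the reacting atoms C9, N2, N7, C4 and C1 form a ring of five atoms. The step drawn here, read from left to right, is a 1,3-dipolar cycloaddition of a diazo compound to an alkyne. On the left, C9 carries a methyl group and a phenyl group and is doubly bonded to N2, which is doubly bonded to N7; N2 has the formal plus charge and N7 the formal minus charge. In the partner, C1 carries a hydrogen, C4 carries the trifluoromethyl group, and a triple bond joins them. Two bonds form, C9-C1 and N7-C4. C9-N2 drops to a single bond, and C1-C4 is drawn as a double bond in the product.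

The saddle point and the minima on both sides were optimised at B3LYP-D3(BJ)/def2-SVP, and every other level here is a single point on those structures. So two questions are open. How high is the barrier on the level of the optimisation, and how far does the number shift when the structures stay and the level changes?

We need a convention for the energies: unless something else is named, an energy here is an electronic energy at B3LYP-D3(BJ)/def2-SVP in the gas phase and a barrier is counted from the separated molecules. The calculation gives a barrier that comes to 7.0 kcal/mol above the separated molecules, in electronic energy at B3LYP-D3(BJ)/def2-SVP in the gas phase. For the whole step, from the two reactants to the product, it has a -53.3 kcal/mol reaction energy between the separate, relaxed molecules of the two sides, in electronic energy at B3LYP-D3(BJ)/def2-SVP in the gas phase.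

Take B3LYP/6-31G(d) now, the level whose name opens the same way. Here the saddle point stands at a barrier that comes to 12.9 kcal/mol above the separated molecules, in electronic energy at B3LYP/6-31G(d)//B3LYP-D3(BJ)/def2-SVP in the gas phase. The step as a whole comes out with a -49.8 kcal/mol reaction energy between the separate, relaxed molecules of the two sides, in electronic energy at B3LYP/6-31G(d)//B3LYP-D3(BJ)/def2-SVP in the gas phase. In electronic energy in the gas phase, the change from B3LYP-D3(BJ)/def2-SVP to B3LYP/6-31G(d)//B3LYP-D3(BJ)/def2-SVP raises the barrier, counted from the separated molecules, by 5.9 kcal/mol.

Then comes PBE0-D3(BJ)/def2-TZVP, on the same structures. On those geometries the saddle point stands at a barrier that comes to 8.1 kcal/mol above the separated molecules, in electronic energy at PBE0-D3(BJ)/def2-TZVP//B3LYP-D3(BJ)/def2-SVP in the gas phase. Reactants and product are separated by a -58.2 kcal/mol reaction energy between the separate, relaxed molecules of the two sides, in electronic energy at PBE0-D3(BJ)/def2-TZVP//B3LYP-D3(BJ)/def2-SVP in the gas phase. In electronic energy in the gas phase, the change from B3LYP-D3(BJ)/def2-SVP to PBE0-D3(BJ)/def2-TZVP//B3LYP-D3(BJ)/def2-SVP raises the barrier, counted from the separated molecules, by 1.1 kcal/mol.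

The remaining name is ωB97X-D/6-311+G(d,p). For the saddle point we now read a barrier that comes to 9.9 kcal/mol above the separated molecules, in electronic energy at ωB97X-D/6-311+G(d,p)//B3LYP-D3(BJ)/def2-SVP in the gas phase. The two ends of the step stand apart by a -58.0 kcal/mol reaction energy between the separate, relaxed molecules of the two sides, in electronic energy at ωB97X-D/6-311+G(d,p)//B3LYP-D3(BJ)/def2-SVP in the gas phase. In electronic energy in the gas phase, the change from B3LYP-D3(BJ)/def2-SVP to ωB97X-D/6-311+G(d,p)//B3LYP-D3(BJ)/def2-SVP raises the barrier, counted from the separated molecules, by 2.9 kcal/mol.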